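`CC(=O)[N:2]1[C@@H:6]([CH3:3])[CH2:5][N:1]([c:8]2cc(-c3cc(-c4ccnn4C4CCOCC4)c4c(N)ncnn34)cc[cH:9]2)[CH2:10][C@H:7]1[CH3:4]`

Every bond stays put across this step, and the acetyl group on N2, the aryl ring on N1 and the fused heteroaromatic system at the far end of that aryl ring keep all their connections on both sides. Here is the molecule: `CC(=O)[N:2]1[C@@H:6]([CH3:3])[CH2:5][N:1]([c:8]2cc(-c3cc(-c4ccnn4C4CCOCC4)c4c(N)ncnn34)cc[cH:9]2)[CH2:10][C@H:7]1[CH3:4]` The moving part is the ring C7-C10-N1-C5-C6-N2, with N2 bonded back to C7, a methyl on C6 and another methyl on C7. The step is a piperazine ring leaving its chair. Everything in these notes concerns that one ring motion. Both geometries and energies rest on a neural network potential, OrbMol v2.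

Before any number existed, the forecaster started from N2, an amide nitrogen lying in the plane of its acetyl group, where an equatorial methyl on C6 or C7 would press against the carbonyl oxygen or the acetyl methyl. Both methyls were taken to sit axial for that reason, on the same face and pushing at each other across N2. That made the starting chair already strained, and leaving it looked like a way for the methyls to splay apart while the acetyl group stayed almost in the plane of N2. The forecaster pictured a twist-boat with C6 and C7 turning in opposite senses. N1, partly flattened by the aryl ring, was thought to keep that group pseudo-equatorial with some twisting about N1-C8, and the distant fused system was treated as a spectator. An unstrained ring of this kind served as the yardstick, and the flattened nitrogens were judged to trim the torsional cost while the strain between the methyls lifted the start. Both the barrier and the end point were therefore placed below the yardstick values.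

Now the calculation. In the chair, C4 on C7 is axial, C8 on N1 is equatorial and C3 on C6 is axial. A chair with an axial group need not be the lower of the ring's two chairs. From the chair the ring passes to a boat-like form. At the aryl end, N1 and C8 are the atoms to follow. The total of the bond angles around N1 moves from about 340° through 354° at the saddle to about 360°. The twist about N1-C8 (zero when flat) is about 0° in the transition state. The scale is gas-phase electronic energy, from the first minimum, except where stated. The step costs a barrier of 6.4 kcal/mol in electronic energy. The barrier comes from a single initial conformer. The guess for the barrier in electronic energy, 8.0 kcal/mol, came out 1.6 kcal/mol too high. The thermal treatment gives 6.8 kcal/mol as the free energy of activation at 298 K (low modes after Grimme). The second minimum sits 3.2 kcal/mol above the first in electronic energy. That leaves a return barrier of 3.2 kcal/mol in electronic energy. The forecast of 3.0 kcal/mol for the end minus the start in electronic energy was 0.2 kcal/mol too low. The potential was trained to match ωB97M-V/def2-TZVPD. In free energy at 298 K the end lies at 2.9 kcal/mol against the start. This is the first leg of a ring inversion; the way on to the other chair was not computed.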